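The bonds at stake in `[Cl:5][c:2]1nc(c(nc1NCCO)N)[N+]([O-])=O.[NH:7]1CCCC1>>[O-][N+](c1c(N)nc(NCCO)[c:2]([NH+:7]2CCCC2)n1)=O.[Cl-:5]` are two: C2-N7 forms and C2-Cl5 breaks. The step is an attack by a neutral amine at a chlorine-bearing heteroaryl carbon.

C2 is a ring carbon of the substrate, and it bears Cl5 as drawn. N7 is the ring nitrogen of the pyrrolidine, and it carries one hydrogen. In the product, N7 has kept that hydrogen, is bonded to C2 and bears a positive formal charge, while Cl5 stands apart as the anion. The amino group, the nitro group and the hydroxyethylamino group stand on the other ring carbons and appear unchanged on both sides.

How high is the saddle point between these two sides, and is that height one number or several? The convention comes first: barriers start from the separate molecules, as gas-phase electronic energy, where nothing else is named. OrbMol v2 (a neural network potential) supplied both geometries and energies. The calculation yields a 19.3 kcal/mol barrier above the isolated molecules, in electronic energy. One initial conformer underlies the barrier.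

Does the kind of energy change that figure? The next kind to place is free energy. The treatment of low modes after Grimme gives each vibration an entropy between that of a harmonic oscillator and that of a free rotor, closer to the rotor the softer the vibration, while zero-point energy and enthalpy stay harmonic. In free energy (low modes after Grimme, 1 atm and 298 K), the barrier from the separated molecules lies 15.3 kcal/mol higher than in electronic energy. The saddle point then carries a 34.6 kcal/mol barrier above the separate molecules, in free energy.

Does the zero of the count change it as well? Two partners offer two zeros: the molecules apart, and the two joined in one minimum. Counting from the complex of both partners instead of the separate molecules puts 9.5 kcal/mol on the electronic barrier. The same saddle point carries a 28.8 kcal/mol barrier above the complex of both partners, in electronic energy. Beside it stands a 31.1 kcal/mol barrier above the complex of both partners, in free energy.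

Where does the step lead? This step has a reaction energy of -17.4 kcal/mol between the two end minima, with the products still together as an ion pair (the zero here is the complex, not the isolated molecules), in electronic energy. The potential aims to copy ωB97M-V with def2-TZVPD. To match DFT on similar steps, the energy of the saddle point was lowered by three tenths of a kcal/mol.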